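How high is the barrier for this gold step? Let us read the drawing first, and the answer will come at the end.

`[Au+:1]<-1(<-[C:4]2N(CCN2c2c(C)cc(cc2C)C)c2c(cc(C)cc2C)C)<-[C:3](c2c([NH2:5])ccc(c2)NS(=O)(c2cc(-c3csc(=O)[nH]3)ccc2)=O)#[C:2]1C>>[Au:1](<-[C:4]1N(CCN1c1c(cc(C)cc1C)C)c1c(cc(cc1C)C)C)[C:3]1=[C:2]([NH2+:5]c2c1cc(NS(=O)(=O)c1cccc(c1)-c1csc(=O)[nH]1)cc2)C`

The step is the attack of an ortho heteroatom on an aryl alkyne bound to gold. Here the heteroatom is the amino nitrogen N5, which sits on the aryl carbon beside the ring carbon holding alkyne carbon C3, while the other alkyne carbon, C2, carries a methyl group. The source of the energies and coordinates is a neural network potential named OrbMol v2. The same aryl ring also holds a sulfonamide nitrogen, and its sulfonyl group leads to a phenyl ring bearing a thiazolone ring. At the start Au1 carries a dimesityl imidazolidinylidene carbene, and C3 and C2 sit side-on on the metal. As drawn, C2-N5 forms while Au1-C2 breaks, which closes a five-membered ring through N5, C2, C3 and two aryl carbons. In the end form, N5 holds two hydrogens and the positive charge, and Au1 sits on C3 alone. The system bears a single positive charge, and the counterion was left out.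

The drawing leaves the shape open. How far apart are C2 and N5 in the transition state, and how far has Au1 travelled from C2? What happens to the hold on C3, to the alkyne unit, and to the angles at C3 and Au1?

At the saddle point C2-N5 is 2.28 Å, in the second minimum 1.52 Å. Au1-C2 moves from 2.22 Å through 2.74 Å in the transition state to 3.08 Å. Au1-C3 is 2.29 Å in the first minimum, 2.09 Å at the transition state and 2.05 Å in the second minimum. In the first minimum C3-C2 is 1.23 Å, at the transition state 1.26 Å, in the second minimum 1.33 Å. At the transition state the angle Au1-C3-C2 comes to 107°; it is 71° in the first minimum and 130° in the second minimum. At the transition state the angle C4-Au1-C3 is 164°, in the second minimum 165°.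

Now the energies. OrbMol v2 aims to copy ωB97M-V/def2-TZVPD, and a small network taught at that level on like steps corrected its electronic energies. Zero-point energy is left out of the electronic energies. The scale is gas-phase electronic energy, from the starting form. The step costs a climb of 19.2 kcal/mol to the saddle point. One starting conformer stands behind the barrier. End minus start is -0.2 kcal/mol, too little to call one the lower.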